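`O=c1o[cH:3][cH:9][cH:4][cH:1]1.O=C[C:7](Br)=[CH2:2]>>O=C[C@@:7]1(Br)[C@@H:3]2OC(=O)[C@@H:1]([CH:4]=[CH:9]2)[CH2:2]1`

`O=c1o[cH:3][cH:9][cH:4][cH:1]1.CC[C:7](C=O)=[CH2:2]>>CC[C@:7]1(C=O)[C@@H:3]2OC(=O)[C@@H:1]([CH:4]=[CH:9]2)[CH2:2]1`

The two reactions drawn here belong to one class: read from left to right, each is a Diels-Alder reaction of a 2-pyrone with an alkene.

Both reactions start from the same pyrone, `O=c1[cH:1][cH:4][cH:9][cH:3]o1`, a six-membered ring of five carbons and one oxygen, with a carbonyl group on a carbon next to that oxygen. Going round the ring from that carbonyl carbon, the next atoms are C1, C4, C9 and C3, and C3 closes back onto the ring oxygen. As drawn, C1-C4 and C9-C3 are the double bonds of the diene.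

The partner in each reaction is an alkene with a methylene end, C2, and a carbon, C7, that carries an aldehyde group. That much is common to both. The one change is the second group on C7: a bromine atom in the bromo member and an ethyl group in the ethyl member. That group sits directly on C7, which is a reacting atom.

In both members C1-C2 and C3-C7 form, and no bond breaks outright. C2-C7, C1-C4 and C9-C3 each drop to a single bond, and C4-C9 rises to a double bond. Each product is a bridged bicycle with C1 and C3 as bridgeheads. Three bridges link them: the ring oxygen with the carbonyl carbon, the C4-C9 double bond, and C2 with C7, which still holds its two groups.

The barriers are told at B3LYP-D3(BJ)/def2-SVP, in the gas phase, all of them; two barriers that lie 1.0 kcal/mol or less apart count as too close to call; for either member a barrier is the height above the separated molecules; each structure is optimised at B3LYP-D3(BJ)/def2-SVP, and the harmonic frequencies are computed on it at the same level; 298.15 K and 1 atm, ideal gas, are the conditions of the free energies; at the saddle point the two molecules move as one: of two molecules' translation and rotation only one molecule's is left, and the free energy counts that loss where the electronic energy does not.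

In electronic energy the calculation gives 11.9 kcal/mol for the bromo member and 14.0 kcal/mol for the ethyl member; the bromo member's is the lower by 2.1 kcal/mol.

In free energy one finds a barrier of 26.6 kcal/mol for the bromo member and of 28.8 kcal/mol for the ethyl member: the two lie 2.2 kcal/mol apart, and the bromo member has the lower barrier.

Between electronic energy and free energy the two barriers move by +14.7 kcal/mol (the bromo member) and +14.8 kcal/mol (the ethyl member); the ethyl member's barrier less the bromo member's makes a gap of +2.1 kcal/mol before the change and of +2.2 kcal/mol after, a move of 0.1 kcal/mol.

Among 178 counted pairs that 125 reactions of the class form, a gap moves by 0.4 kcal/mol in the median where a barrier moves by 15.0 kcal/mol (sizes alone), and by 0.7 kcal/mol or less in eight pairs of ten; 128 of the pairs have a gap that is called in electronic energy: in free energy the order is kept in 116 of these, turned round in 1 and too close to call in 11; this pair is among those counted.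

Where a further pair of the class comes in, take the gap in electronic energy as the estimate of the gap in free energy, usually to within 0.7 kcal/mol; against a gap's 0.4 kcal/mol, a barrier's own median move is 15.0 kcal/mol: twice as much or more; these numbers leave aside how near the harmonic treatment comes to the truth.

This pair's gap moves by 0.1 kcal/mol, within the 0.7 kcal/mol that eight of ten keep; the order of the two holds, with the bromo member the lower in electronic energy as in free energy.

How often such an estimate holds was counted on some computed cases of the class; for further cases it may hold less often.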